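What happens at the reacting atoms of this step, and how high is its barrier?

Read the drawing for the groups on those atoms: `[CH:4]#[N+:3][CH2-:5].Clc1cccc([C:2]#[CH:9])c1>>Clc1cccc([C:2]2=[CH:9][CH2:5][N:3]=[CH:4]2)c1`.

As drawn, from left to right, this step is a 1,3-dipolar cycloaddition of a nitrile ylide to an alkyne.

In the ylide, C4 bears one hydrogen and is triply bonded to N3, which carries the formal positive charge. N3 is singly bonded to C5, a methylene end with the formal negative charge. The alkyne is terminal: C9 bears one hydrogen, and C2 bears a phenyl ring with a chlorine meta to the alkyne. Two bonds form: C4-C2 joins the hydrogen-bearing carbon of the ylide to the aryl-bearing alkyne carbon, and C5-C9 joins the methylene end to the terminal alkyne carbon. C2-C9, triple in the alkyne, is a double bond in the product, and the triple bond of the ylide becomes a carbon-nitrogen double bond. New in the product is an uncharged five-membered ring, in which C4 and C9 each bear one hydrogen, C5 bears two, and C2 bears the chlorophenyl group.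

Barriers from the separated molecules, in electronic energy, in the gas phase, on geometries optimised at B3LYP-D3(BJ)/def2-SVP. Between B3LYP-D3(BJ)/def2-SVP and B3LYP-D3(BJ)/def2-TZVP this step's barrier moves by +1.2 kcal/mol: from 6.5 kcal/mol to 7.7 kcal/mol. Computed alike, 415 steps of its class show a median move of +1.6 kcal/mol; eight of ten are found in the span from +1.3 kcal/mol to +2.2 kcal/mol: this step lies under the lower end of that span. What carries over to a next step computed alike is the barrier at B3LYP-D3(BJ)/def2-SVP plus the class's median, with an allowance of 0.6 kcal/mol, as an estimate of the barrier at B3LYP-D3(BJ)/def2-TZVP: among the steps counted the allowance covered eight of ten or more. With nothing added this step's barriers at B3LYP-D3(BJ)/def2-SVP and at B3LYP-D3(BJ)/def2-TZVP lie 1.2 kcal/mol apart; the median puts the sum at 8.1 kcal/mol, a distance of 0.4 kcal/mol: within the allowance; the allowance is the greater distance from the median to an end of the span, so a step past the end nearer the median may still lie within it. This step is one of the 415 steps counted.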